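`Fc1ccccc1[C:4]#[N+:9][S-:2].FC(F)(F)[C:1]#[CH:6]>>Fc1ccccc1-[c:4]1[n:9][s:2][cH:6][c:1]1C(F)(F)F`

`Fc1ccccc1[C:4]#[N+:9][S-:2].CO[C:1]#[CH:6]>>CO[c:1]1[c:4](-c2ccccc2F)[n:9][s:2][cH:6]1`

As drawn, from left to right, either reaction is a 1,3-dipolar cycloaddition of a nitrile sulfide to an alkyne.

The single change between the two structures is the group on C1 of the alkyne: the trifluoromethyl member carries a trifluoromethyl group there, attached through its carbon, and the methoxy member carries a methoxy group, attached through its oxygen. C1 is one of the two alkyne carbons and gains a bond in the reaction, which places the changed group directly on a reacting atom. The other alkyne carbon, C6, is terminal and bears one hydrogen. The nitrile sulfide is the same molecule in both members: a chain of C4, N9 and S2, with a formal positive charge on N9 and a formal negative charge on S2. C4 bears a phenyl ring with a fluorine atom ortho to the point of attachment. Two bonds form in both members, C4-C1 and S2-C6, and no bond breaks. C4-N9, drawn triple in the nitrile sulfide, becomes a ring bond of the product, and C1-C6, drawn triple in the alkyne, becomes one as well. Each product is an isothiazole with a five-membered ring. Around that ring the atoms run S2, N9, C4, C1, C6 and back to S2. The fluorophenyl group stands on C4, the changed group stands on the neighbouring C1, and C6 keeps its hydrogen.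

The level B3LYP-D3(BJ)/def2-SVP and the gas phase apply to every barrier here; each structure is optimised at B3LYP-D3(BJ)/def2-SVP, and the harmonic frequencies are computed on it at the same level; a barrier means, for both members, the height above the separated molecules; a gap is called only where it is larger than 1.0 kcal/mol; the free energies are for 298.15 K, each molecule taken as an ideal gas at 1 atm; two freely moving molecules have become one body at the saddle point, which trades translation and rotation for vibration, and the free energy counts this trade where the electronic energy does not.

In electronic energy the calculation gives 2.8 kcal/mol for the trifluoromethyl member and 7.9 kcal/mol for the methoxy member: the trifluoromethyl member has the lower barrier, by 5.1 kcal/mol.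

In free energy one finds a barrier of 15.3 kcal/mol for the trifluoromethyl member and of 20.4 kcal/mol for the methoxy member: the trifluoromethyl member has the lower barrier, by 5.1 kcal/mol.

The change from electronic energy to free energy moves the trifluoromethyl member's barrier by +12.5 kcal/mol and the methoxy member's by +12.5 kcal/mol; the gap, the methoxy member's barrier less the trifluoromethyl member's, stays at +5.1 kcal/mol: unchanged to the tenth.

Among 343 counted pairs that 273 reactions of the class form, barriers move by 11.8 kcal/mol in the median, gaps by 0.4 kcal/mol, each taken without its sign; in eight of ten pairs the gap moves by 1.0 kcal/mol at most; counted over the 116 pairs whose gap is called in electronic energy: the same order in free energy in 84, the other order in none, too close to call in 32; this pair is among those counted.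

As for a further pair of this class, the gap in free energy is usually found within 1.0 kcal/mol of the gap in electronic energy; a single barrier is another matter: its median move, 11.8 kcal/mol, is at least twice the gap's, 0.4 kcal/mol; the 1.0 kcal/mol comes from the spread of the gaps' moves and says nothing of the error of the harmonic treatment.

With 0.0 kcal/mol, the move of this pair's gap lies within the allowance of 1.0 kcal/mol; and the order stands: the lower barrier is the trifluoromethyl member's in electronic energy and in free energy.

How often such an estimate holds was counted on some computed cases of the class; for further cases it may hold less often.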